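`C[S:3]C(F)(F)F.N#Cc1ccc([C:7](=[O:1])[O:9][OH:4])cc1`

I start with the groups around the reacting atoms. S3 carries a methyl group and a trifluoromethyl group. In the other partner, C7 is double-bonded to O1 and single-bonded to O9. O9 is joined to O4, and O4 carries H4. C7 sits on a benzene ring, with a cyano group para to it.

Now I write the step down: `C[S:3]C(F)(F)F.N#Cc1ccc([C:7](=[O:1])[O:9][OH:4])cc1>>C[S@:3](C(F)(F)F)=[O:4].N#Cc1ccc([C:7]([OH:1])=[O:9])cc1`. The step drawn here, read from left to right, is an oxidation of a sulfide or thiophene at sulfur by a peracid.

Which bonds must change? S3-O4 forms. O4-O9 breaks. O4-H4 breaks, and H4-O1 forms. C7-O1 drops to a single bond. O9-C7 rises to a double bond.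

What should the barrier look like from these structures? The forecaster reasoned that the cyano group would make O4 more electron-poor, which should lower the barrier. The trifluoromethyl group should pull density from the sulfur lone pairs and make S3 a poorer nucleophile. The forecaster judged that this second effect would dominate. The barrier was expected to stand above those of simple sulfides. The forecaster argued that the activated peracid and the internal proton shift would keep it accessible.

And the energy of the whole step? The forecaster reasoned that a weak oxygen-oxygen bond would be traded for a strong sulfur-oxygen bond. The trifluoromethyl group should make the release somewhat smaller than for a dialkyl sulfide, but the step should stay strongly downhill.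

Time to commit to energies. What follows is electronic energy at ωB97M-V/def2-TZVP on geometries from B3LYP-D3(BJ)/def2-SVP in the gas phase wherever nothing else is named, with each barrier counted from the separated molecules.

How high is the saddle point? The calculation finds a barrier in electronic energy above the separated molecules at ωB97M-V/def2-TZVP//B3LYP-D3(BJ)/def2-SVP in the gas phase that comes to 20.1 kcal/mol. The blind forecast of 24.0 kcal/mol for the barrier in electronic energy above the separated molecules at ωB97M-V/def2-TZVP//B3LYP-D3(BJ)/def2-SVP in the gas phase lies 3.9 kcal/mol over the calculated value.

Where do I start the count? A second starting point gives a barrier in electronic energy above the complex of the two partners at ωB97M-V/def2-TZVP//B3LYP-D3(BJ)/def2-SVP in the gas phase that comes to 24.7 kcal/mol. Counted from the complex of the two partners the barrier in electronic energy at B3LYP-D3(BJ)/def2-SVP in the gas phase is 7.8 kcal/mol higher than counted from the separated molecules. The depth of the complex is no sharp number here: in a double-zeta basis close partners borrow each other's basis functions, and that lowers both the complex and the transition state by a few kcal/mol against the separated molecules.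

Now I keep the geometries fixed and swap the method. The barrier in electronic energy above the separated molecules in the gas phase, always with the saddle point and the minima on both sides as optimised at B3LYP-D3(BJ)/def2-SVP, comes to 10.2 kcal/mol at B3LYP-D3(BJ)/def2-SVP, 9.7 kcal/mol at B3LYP-D3(BJ)/6-31G(d), 23.1 kcal/mol at M06-2X/6-31G(d), 13.3 kcal/mol at PBE0-D3(BJ)/def2-TZVP and 20.1 kcal/mol at ωB97M-V/def2-TZVP. I set each shift against the method of the geometries. First, going from B3LYP-D3(BJ)/def2-SVP to B3LYP-D3(BJ)/6-31G(d)//B3LYP-D3(BJ)/def2-SVP, in electronic energy in the gas phase, moves the barrier, counted from the separated molecules, by 0.5 kcal/mol, which counts as about the same. Next, going from B3LYP-D3(BJ)/def2-SVP to M06-2X/6-31G(d)//B3LYP-D3(BJ)/def2-SVP, in electronic energy in the gas phase, raises the barrier, counted from the separated molecules, by 12.9 kcal/mol. Then going from B3LYP-D3(BJ)/def2-SVP to PBE0-D3(BJ)/def2-TZVP//B3LYP-D3(BJ)/def2-SVP, in electronic energy in the gas phase, raises the barrier, counted from the separated molecules, by 3.2 kcal/mol.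

One question remains: where does the step lead? The path has a reaction energy of -36.4 kcal/mol in electronic energy between the minima at the two ends of the path at B3LYP-D3(BJ)/def2-SVP in the gas phase. The same path has a reaction energy of -45.3 kcal/mol in electronic energy between the minima at the two ends of the path at ωB97M-V/def2-TZVP//B3LYP-D3(BJ)/def2-SVP in the gas phase. The two sides have a reaction energy of -38.9 kcal/mol in electronic energy between the separate, relaxed molecules of the two sides at ωB97M-V/def2-TZVP//B3LYP-D3(BJ)/def2-SVP in the gas phase. The blind forecast of -48.0 kcal/mol for the reaction energy in electronic energy between the separate, relaxed molecules of the two sides at ωB97M-V/def2-TZVP//B3LYP-D3(BJ)/def2-SVP in the gas phase lies 9.1 kcal/mol under the calculated value.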